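Note to self, one step to keep in my head: `[H]/N=[C:9](/C)[O:5]C.C=[CH:8]N>>C=[C:8](N)[O:5]C.[H]/N=[CH:9]/C`.

The forecaster thought of a four-centre exchange between two carbons the moment it saw these structures. It concluded that everything must happen in one concerted, tight transition state.

Before going on, what the drawing alone says. C9 carries a methyl group, a doubly bonded nitrogen and the methoxy oxygen O5. C8 carries an amino group and H8, and it is doubly bonded to a methylene end. Two bonds form, C9-H8 and O5-C8. Two bonds break, C8-H8 and C9-O5. The reacting atoms C8, H8, C9 and O5 make up a ring of four atoms at the transition state.

Now the reasoning toward the barrier. The forecaster judged exchanges of this kind at carbon to be costly in themselves. It reasoned that the hydrogen would have to move while the oxygen swung across, with both carbons reaching for both migrating groups at once. The forecaster argued that neither carbon was activated toward the other. It pictured C8 as electron-rich through its amino group and C9 as only modestly electrophilic, with the nitrogen and the oxygen both donating into it, but it was mistaken about both nitrogens: the amino group enriches the methylene end rather than C8, and the doubly bonded nitrogen withdraws from C9. On the forecaster's picture, the push from C8 should then be weak, and the shift of H8 onto C9 should get scant help. The amino group and the methoxy leaving group were thought to trim the cost only in part. The forecaster concluded with one figure for the barrier.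

On the shape, the forecaster pictured a near-symmetric exchange and expected a central transition state from it. The breaking C9-O5 and the forming O5-C8 should be stretched to about the same length, one value for both.

Now the calculation, beginning with who is who. Partner A is `C=[CH:8]N`, which bears H8 and C8, and partner B is `[H]/N=[C:9](/C)[O:5]C`, which bears O5 and C9. The top of the path carries a single imaginary frequency of 828i cm-1, and the path has a single stage.

How far apart do the reacting atoms stand up there? Take the old carbon-oxygen bond. The reactant has C9-O5 at 1.36 Å at the reactant end of the path, and the optimised structure has C9-O5 at 2.03 Å at the transition state. The forecast of 1.95 Å for C9-O5 was 0.08 Å too short, which counts as a hit. Then the new carbon-oxygen bond. The product has O5-C8 at 1.35 Å at the product end of the path, and the optimised structure has O5-C8 at 2.01 Å at the transition state. The forecast of 1.95 Å for O5-C8 was 0.06 Å too short, which counts as a hit.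

The hydrogen sits between the two carbons. It starts out with C8-H8 at 1.10 Å at the reactant end of the path and stands at the top with C8-H8 at 1.36 Å at the transition state. Toward the other carbon the path has C9-H8 at 1.26 Å, and it ends with C9-H8 at 1.11 Å at the product end of the path.

Which atoms carry the motion over the top? Looking at the imaginary mode, C8-H8 makes up 54% of the stretching of the four forming and breaking bonds in the imaginary mode, and C9-H8 makes up 35% of the stretching of the four forming and breaking bonds in the imaginary mode. For the two carbon-oxygen bonds, O5-C8 makes up 5% of the stretching of the four forming and breaking bonds in the imaginary mode, and C9-O5 makes up 6% of the stretching of the four forming and breaking bonds in the imaginary mode.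

Next, the electronic side of the same structure. The charges are IAO charges and the bond orders are of Wiberg's kind, in the IAO basis, at B3LYP-D3(BJ)/def2-SVP. The two forming bonds show a bond order of 0.52 for C9-H8 at the transition state and a bond order of 0.28 for O5-C8. The two breaking bonds show a bond order of 0.39 for C8-H8 and a bond order of 0.29 for C9-O5. How far has each one come? C9-H8 has made 56% of its change in bond order, and O5-C8 has made 27% of its change in bond order. C8-H8 has made 59% of its change in bond order, and C9-O5 has made 73% of its change in bond order. On average the four forming and breaking bonds stand at 54% of their change in bond order. The blind forecast that the transition state would be central holds: this is a central transition state. Between the two carbon-oxygen bonds, at the transition state, C9-O5 is further along than O5-C8, and along the path O5-C8 lags behind C9-O5. For the hydrogen, at the transition state, C8-H8 and C9-H8 are about equally far along.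

Where does the charge go? Partner A has given up 0.30 e of charge at the transition state, and partner B has taken up 0.30 e of charge at the transition state. On the oxygen, the path runs from -0.34 e on O5 at the reactant end of the path to -0.55 e on O5 at the transition state. On the carbon receiving it, the path runs from -0.01 e on C8 at the reactant end of the path to 0.21 e on C8 at the transition state.

Energies from here on. Barriers are counted from the separated molecules; unless something else is named they are given in electronic energy, in the gas phase, at ωB97M-V/def2-TZVP//B3LYP-D3(BJ)/def2-SVP. The frontier orbitals come first, with the HOMO of partner A at -5.5 eV at B3LYP-D3(BJ)/def2-SVP and the LUMO of partner B at 0.8 eV at B3LYP-D3(BJ)/def2-SVP. The opposite pairing has the HOMO of partner B at -7.3 eV at B3LYP-D3(BJ)/def2-SVP and the LUMO of partner A at 1.1 eV at B3LYP-D3(BJ)/def2-SVP. The gap from the HOMO of partner A to the LUMO of partner B at B3LYP-D3(BJ)/def2-SVP, 6.3 eV, is smaller than the gap from the HOMO of partner B to the LUMO of partner A at B3LYP-D3(BJ)/def2-SVP, 8.4 eV.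

What does it cost to bend the two molecules into place? For the first one the calculation has 33.4 kcal/mol of electronic energy to distort partner A into its transition-state shape at B3LYP-D3(BJ)/def2-SVP in the gas phase. The second one needs 68.1 kcal/mol of electronic energy to distort partner B into its transition-state shape at B3LYP-D3(BJ)/def2-SVP in the gas phase. Against that stands an electronic interaction energy of -14.6 kcal/mol between the two distorted partners at the transition state at B3LYP-D3(BJ)/def2-SVP in the gas phase.

Between the two sides of the reaction there is a reaction energy in electronic energy between the separate, relaxed molecules of the two sides at ωB97M-V/def2-TZVP//B3LYP-D3(BJ)/def2-SVP in the gas phase that comes to 6.9 kcal/mol.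

Finally, the climb. The first value to write down is an 86.8 kcal/mol barrier in electronic energy above the separated molecules at B3LYP-D3(BJ)/def2-SVP in the gas phase. The value to remember is a 98.4 kcal/mol barrier in electronic energy above the separated molecules at ωB97M-V/def2-TZVP//B3LYP-D3(BJ)/def2-SVP in the gas phase. The blind forecast of 62.0 kcal/mol for the barrier in electronic energy above the separated molecules at ωB97M-V/def2-TZVP//B3LYP-D3(BJ)/def2-SVP in the gas phase was 36.4 kcal/mol too low.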